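In the reactant `C[SiH:9](C)[CH2:1]/[CH:4]=[CH:5]/c1ccc(C#N)cc1`, the silicon atom Si9 carries two methyl groups and one hydrogen, and its fourth bond goes to the methylene carbon C1. Next to C1 stands C4, a vinylic carbon bearing one hydrogen. C4 is doubly bonded to C5, which bears one hydrogen and a benzene ring, and that ring has a cyano group at the position para to C5. The double bond is drawn trans, with C1 and the benzene ring on opposite sides of C4-C5. The reaction as drawn is `C[SiH:9](C)[CH2:1]/[CH:4]=[CH:5]/c1ccc(C#N)cc1>>C[SiH:9](C)[C@H:5](c1ccc(C#N)cc1)[CH:4]=[CH2:1]`. As drawn, from left to right, this step is a 1,3-silyl shift of an allylsilane. The silicon atom is attached at one end of a chain of three carbons, C1, C4 and C5, and the drawn change places it at the other end of that chain. One bond forms and one breaks: Si9-C5 is the new bond, and Si9-C1 is lost. Within the chain, C1-C4 rises to a double bond, and C4-C5 drops to a single bond. The silicon atom keeps both methyl groups and its hydrogen, the benzene ring stays on C5, and no bond to hydrogen changes. New in the product `[CH2:1]=[CH:4][C@@H:5](c1ccc(C#N)cc1)[SiH:9](C)C` is a terminal double bond, with C1 as its methylene end. C5 now bears four different groups: Si9, hydrogen, the benzene ring and C4. This makes C5 a stereocentre, drawn with one configuration. Both barriers are electronic energies in the gas phase, counted from the reactant at its lowest located minimum, on geometries from B3LYP-D3(BJ)/def2-SVP. This step's barrier is 46.2 kcal/mol at B3LYP-D3(BJ)/def2-SVP and 46.5 kcal/mol at ωB97M-V/def2-TZVP: it moves by +0.3 kcal/mol. Eight of ten of the 34 steps of its class computed alike show a move between -2.7 kcal/mol and -0.1 kcal/mol, with a median of -1.7 kcal/mol: this step lies over the upper end of that span. Add the class's median to a barrier at B3LYP-D3(BJ)/def2-SVP: in eight of ten or more of these steps the sum lay within 1.6 kcal/mol of the barrier at ωB97M-V/def2-TZVP; on a next step of the class allow for as much. For this step the sum did not come within the allowance: 44.5 kcal/mol, 2.0 kcal/mol from its barrier at ωB97M-V/def2-TZVP.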